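`[CH3:5][c:8]1[c:7](-[c:9]2[c:3]3n(n[c:10]2[NH2:4])ccc([n:6]3)-c2cc3CN([C@H](C4CC4)C)C(c3c(c2)C(F)(F)F)=O)[cH:1]n(C)n1`
`c1ccc[c:12](c1)-[c:19]1c([nH][c:17]([CH3:13])[c:11]1-[c:14]1[n:16]2ncc(c2nc[cH:15]1)C#N)-c1ccccc1`

The moving part is a single bond between aromatic ring carbons: C7-C9 in `[CH3:5][c:8]1[c:7](-[c:9]2[c:3]3n(n[c:10]2[NH2:4])ccc([n:6]3)-c2cc3CN([C@H](C4CC4)C)C(c3c(c2)C(F)(F)F)=O)[cH:1]n(C)n1`, molecule A, and C11-C14 in `c1ccc[c:12](c1)-[c:19]1c([nH][c:17]([CH3:13])[c:11]1-[c:14]1[n:16]2ncc(c2nc[cH:15]1)C#N)-c1ccccc1`, molecule B. In each the step is a rotation around the bond between two aromatic rings, through the flat form. Every bond stays as drawn, and the whole job is rotation about that axis. The neural network potential OrbMol v2 produced both geometries and energies. Reading the drawings, here is what is alike: C9 and C14 each sit in a fused pair of pyrazole and pyrimidine rings, with a nitrogen at the fusion. Here is what differs: in molecule A, C7 belongs to a pyrazole ring and C9 to the pyrazole half of the fused pair, while in molecule B, C11 belongs to a pyrrole ring and C14 to the pyrimidine half.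

Molecule A first, with its aryl group on the pyrimidine half, far from the moving bond. Next to the axis of molecule A, C1 bears a hydrogen, C8 bears a methyl group, C3 belongs to a fused ring and C10 bears an amino group. Going through the plane brings C8 of molecule A past C3 and C1 past C10. Now the energies. Barriers count from the starting minimum, as gas-phase electronic energy. The profile gives a barrier of 5.0 kcal/mol for molecule A, alongside 3.8 kcal/mol for the reverse step of molecule A. One starting conformer of each molecule was followed. The end of molecule A lies 1.2 kcal/mol above the start. The twist of one ring against the other of molecule A reads 10° at the top, against about 45° at the outset and about 55° at the finish. At the top the dihedral angle C8-C7-C9-C10 of molecule A comes to 168°. On the edge where C8 of molecule A faces C3, the closest contact at the top is H5···N6 at 2.62 Å. Where C1 of molecule A passes C10, the nearest approach is H1···H4 at 1.98 Å. C7-C9 of molecule A keeps the value 1.46 Å from start to end. At the outset the angle C1-C7-C9 of molecule A is 127°, at the top 126°, at the finish 128°. The potential was fitted to ωB97M-V in def2-TZVPD.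

On to the second drawing, where a nitrile sits on the pyrazole half of the fused pair and the pyrrole nitrogen carries hydrogen. Next to the axis of molecule B, C17 bears a methyl group, C19 bears an aryl ring, N16 belongs to a fused ring and C15 bears a hydrogen. Going through the plane brings C17 of molecule B past C15 and C19 past N16. The climb here comes to a barrier of 13.0 kcal/mol for molecule B. The second minimum of molecule B sits 2.3 kcal/mol above the first. At the outset the angle between the two ring planes of molecule B is about 55°, at the top 3°, at the finish about 60°. On the edge where C17 of molecule B faces C15, the closest contact at the top is H13···H15 at 2.01 Å. C19-C12 of molecule B turns as well on the way. Each molecule has a single computed saddle point here, and others may exist. Now I set the pair side by side, taking the top of each profile as the reference point. Molecule B has the higher barrier, 8.0 kcal/mol above that of molecule A. A last note to self on reading across the pair, given the ring differences at each axis. These are different molecules, so a gap in barrier need not come from the axis alone.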